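The bonds to be made and broken are those between the labelled atoms of `C[c:6]1[n:2][n:1][cH:9][n:3][n:4]1.CC[C:11]#[C:5]C>>CC[C:11]1=[C:5](C)[C@H:9]2[N:1]=[N:2][C@:6]1(C)[N:4]=[N:3]2`. As drawn, from left to right, this step is a Diels-Alder reaction of an azine with an alkyne. The azine on the left is a six-membered ring of four nitrogen atoms and two carbon atoms, with the nitrogens in two adjacent pairs. C6 and C9 are its two carbons, each linked to two nitrogens; C6 carries a methyl group and C9 a hydrogen atom. The alkyne is an open chain of five carbons with its triple bond at C11-C5; C5 carries a methyl group and C11 an ethyl group. The product is a single bicyclic molecule in which C6 and C9 are the bridgeheads, joined by three two-atom bridges: C11-C5, N2-N1 and N4-N3. Two bonds form: C6-C11 links the ethyl-bearing alkyne carbon to the methyl-bearing ring carbon, and C9-C5 links the methyl-bearing alkyne carbon to the ring carbon with the hydrogen. No pair of atoms loses its bond. C11-C5 drops to a double bond. C6-N2, C6-N4, N3-C9 and N1-C9 drop to single bonds, and N2-N1 and N4-N3 rise to double bonds. By reaction energy is meant the difference between the separate, relaxed molecules of the two sides; one set of geometries, optimised at B3LYP-D3(BJ)/def2-SVP, serves both levels; all energies are electronic energies in the gas phase. This step's reaction energy is -37.1 kcal/mol at B3LYP-D3(BJ)/def2-SVP and -32.0 kcal/mol at B3LYP-D3(BJ)/def2-TZVP, a shift of +5.1 kcal/mol. Over 182 counted steps of this class, the same change of level shifts the reaction energy by +5.2 kcal/mol in the median, by +4.1 kcal/mol to +6.1 kcal/mol in eight of ten; this step, one of those counted, lies inside that span. With a further step of this class in hand, the estimate of the reaction energy at B3LYP-D3(BJ)/def2-TZVP is the value at B3LYP-D3(BJ)/def2-SVP plus 5.2 kcal/mol, give or take 1.1 kcal/mol, as far as that span reaches from the median; the margin tells how well the one level can stand in for the other in this class, not how accurate either is. On this step: -37.1 kcal/mol plus 5.2 kcal/mol gives -31.9 kcal/mol; the value computed at B3LYP-D3(BJ)/def2-TZVP is -32.0 kcal/mol, a gap of 0.1 kcal/mol, inside the margin; taken over unchanged, the value at B3LYP-D3(BJ)/def2-SVP would lie 5.1 kcal/mol from the one at B3LYP-D3(BJ)/def2-TZVP.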